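`CCO[C:2](=[O:9])[C@H:4](C)[Si:1](C)(C)C`

Bonds to make and to break, by label: Si1-O9 and Si1-C4, in this reaction: `CCO[C:2](=[O:9])[C@H:4](C)[Si:1](C)(C)C>>CCO/[C:2]([O:9][Si:1](C)(C)C)=[CH:4]/C`. The step drawn here, read from left to right, is a 1,3-shift of a silyl group from carbon to oxygen.

The reactant is an ethyl ester. C2 is its carbonyl carbon: it carries O9 through a double bond, the ethoxy oxygen through a single bond, and C4. C4 is the carbon next to the carbonyl and a stereocentre as drawn; its four partners are C2, Si1, a methyl group and one hydrogen. Si1 is the silicon of a trimethylsilyl group, so it carries three methyl groups and, in the reactant, C4 as its fourth partner. O9 is bonded to C2 alone and has no link to silicon. The ethyl group stays on its oxygen, and the methyl groups on Si1 and C4 stay where they are: none of their bonds is on the list of changes.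

Four bonds change in this one step. Si1-O9 forms. Si1-C4 breaks. C4-C2 rises to a double bond. C2-O9 drops to a single bond.

The product is a ketene silyl acetal. C2 now bears the ethoxy oxygen and O9, and O9 bears the trimethylsilyl group. C4 now bears one hydrogen and the methyl group, and it is a stereocentre no more. The new double bond is drawn with a defined geometry: the methyl group on C4 stands trans to the ethoxy group on C2.

Electronic energies in the gas phase, barriers from the reactant at its lowest located minimum; both levels on geometries from B3LYP-D3(BJ)/def2-SVP. This step's barrier reads 43.2 kcal/mol at B3LYP/def2-SVP and 43.0 kcal/mol at B3LYP-D3(BJ)/def2-SVP, a move by -0.2 kcal/mol. That move has a median of +1.0 kcal/mol in its class (83 steps computed alike) and runs from +0.1 kcal/mol to +1.7 kcal/mol in eight of ten: this step lies under the lower end of that span. Add the class's median to a barrier at B3LYP/def2-SVP: in eight of ten or more of these steps the sum lay within 0.9 kcal/mol of the barrier at B3LYP-D3(BJ)/def2-SVP; on a next step of the class allow for as much. On this step itself 43.2 kcal/mol with the median added gives 44.2 kcal/mol, 1.2 kcal/mol from the 43.0 kcal/mol at B3LYP-D3(BJ)/def2-SVP: outside that allowance; with nothing added the two barriers lie 0.2 kcal/mol apart; this step is one of the 83 steps counted.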